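Start with what is on the drawing. `C=C[C:2]#[N+:3][O-:7]` carries a vinyl group on C2, and that carbon is triple-bonded to N3, which bears a formal plus charge and holds O7, with its formal minus charge, at the end of the chain. `CCO[C:6]#[CH:9]` carries an ethoxy group on C6, and the other alkyne carbon, C9, bears a hydrogen. Each end of the triple bond can go to either end of the unit C2, N3, O7, and that gives a fork.

On the substituted carbon at carbon path the drawn reaction is `C=C[C:2]#[N+:3][O-:7].CCO[C:6]#[CH:9]>>C=C[c:2]1[n:3][o:7][cH:9][c:6]1OCC`: C2-C6 forms and O7-C9 forms, and the ethoxy carbon ends up bonded to the vinyl carbon in `C=C[c:2]1[n:3][o:7][cH:9][c:6]1OCC`. On the substituted carbon at oxygen path the same partners join the other way round: C2-C9 forms, O7-C6 forms, and the product is `C=C[c:2]1[cH:9][c:6](OCC)[o:7][n:3]1`, with the ethoxy group on the ring carbon next to O7. Both products hold a ring of five atoms.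

The forecaster reasoned that the ethoxy group would push electron density onto C9. It reasoned that C9 would then be the nucleophilic end of the alkyne and C6 the electrophilic one. The forecaster thought that C2 would be the electrophilic end of the other partner and O7 its nucleophilic end. Matching the ends should pair C2 with C9 and O7 with C6. The rival pairing should put two electron-poor ends together. The forecaster argued that the ethoxy carbon and the vinyl carbon would also pay a price as neighbours in the new ring. The forecaster expected that the substituted carbon at oxygen path would have the lower barrier. The forecaster expected that the gap between the two barriers would be clear.

A word on the energies: here the level is ωB97M-V/def2-TZVP//B3LYP-D3(BJ)/def2-SVP in the gas phase, energies are told in electronic energy and a barrier is measured from the separated molecules, save where something else is named. The blind forecast that the substituted carbon at oxygen path would have the lower barrier holds: the barrier in electronic energy above the separated molecules at ωB97M-V/def2-TZVP//B3LYP-D3(BJ)/def2-SVP in the gas phase on the substituted carbon at oxygen path, 13.2 kcal/mol, is lower than that on the substituted carbon at carbon path, 16.2 kcal/mol. As for the size of the gap, the blind forecast of 4.0 kcal/mol for the gap by which the substituted carbon at oxygen path would lie below the other, both barriers taken in electronic energy above the separated molecules at ωB97M-V/def2-TZVP//B3LYP-D3(BJ)/def2-SVP in the gas phase, came out 1.0 kcal/mol too large, which counts as a hit.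

Now follow each path up to its saddle point. The reacting atoms form a ring of five atoms at the transition state on both paths. For the pairing of C2 with C6, the calculation finds C2-C6 at 2.19 Å and O7-C9 at 2.39 Å at the transition state of the substituted carbon at carbon path. For the pairing of C2 with C9, the optimised structure has C2-C9 at 2.13 Å and O7-C6 at 2.85 Å at the transition state of the substituted carbon at oxygen path.

Putting the two barriers side by side, the substituted carbon at oxygen path is favoured over the substituted carbon at carbon path, of the paths computed. In numbers, the barrier in electronic energy above the separated molecules at ωB97M-V/def2-TZVP//B3LYP-D3(BJ)/def2-SVP in the gas phase of the substituted carbon at oxygen path lies 3.0 kcal/mol below that of the substituted carbon at carbon path.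

What sets the two saddle points apart? By bond order is meant the Wiberg bond order in the IAO basis, at B3LYP-D3(BJ)/def2-SVP. On the position along the path, the transition state is early in both paths. For the two forming bonds, the mean share of their change in bond order that the two forming bonds have made at the transition state of the substituted carbon at carbon path, 20%, and that at the transition state of the substituted carbon at oxygen path, 17%, are about the same. On the balance within each pair of new bonds, the synchronicity at the transition state of the substituted carbon at carbon path, 0.88, is larger than that at the transition state of the substituted carbon at oxygen path, 0.58. At the product side, the reaction energy in electronic energy between the separate, relaxed molecules of the two sides at ωB97M-V/def2-TZVP//B3LYP-D3(BJ)/def2-SVP in the gas phase on the substituted carbon at oxygen path, -94.5 kcal/mol, is lower than that on the substituted carbon at carbon path, -87.6 kcal/mol. One more check on the same two saddle points: the barrier in electronic energy above the separated molecules at B3LYP-D3(BJ)/def2-SVP in the gas phase on the substituted carbon at carbon path, 11.4 kcal/mol, is higher than that on the substituted carbon at oxygen path, 7.1 kcal/mol.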